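What sits on the reacting atoms of `CN(C)/[CH:3]=[CH:7]/COC/[CH:4]=[CH:8]/[CH:2]=[CH2:9]`? C3 bears a dimethylamino group and is doubly bonded to C7. The atoms C4, C8, C2 and C9 make up a chain of two conjugated double bonds that ends in the methylene C9. A methylene, an ether oxygen and a second methylene join C7 to C4.

Which bonds must change to reach `CN(C)[C@H:3]1[CH2:9][CH:2]=[CH:8][C@@H:4]2COC[C@@H:7]21`? C9-C3 forms and C4-C7 forms. C9-C2, C8-C4 and C3-C7 each drop to a single bond, and C2-C8 rises to a double bond. The product as drawn has a six-membered carbon ring joined along one edge to a five-membered ring that holds the oxygen. The shape of the transition state is cis.

How high would one put the climb from the structures alone? The forecaster reasoned that the two partners are electronically mismatched, so that neither should help the other. It reasoned that the short tether would keep the ends close but should force an awkward approach. For the reaction energy, the forecaster expected the usual payoff of two new single bonds. It thought that this payoff would be tempered by the conjugation given up on both partners and by the fused rings.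

Every energy needs a convention: barriers are counted from the reactant at its lowest located minimum; unless something else is named they are given in electronic energy, in the gas phase, at ωB97M-V/def2-TZVP//B3LYP-D3(BJ)/def2-SVP. For this saddle point the calculation finds a 32.3 kcal/mol barrier in electronic energy above the reactant at its lowest located minimum at ωB97M-V/def2-TZVP//B3LYP-D3(BJ)/def2-SVP in the gas phase. On the height of the climb, the blind forecast of 24.0 kcal/mol for the barrier in electronic energy above the reactant at its lowest located minimum at ωB97M-V/def2-TZVP//B3LYP-D3(BJ)/def2-SVP in the gas phase lies 8.3 kcal/mol under the calculated value. The blind forecast of -33.0 kcal/mol for the reaction energy in electronic energy between the separate, relaxed molecules of the two sides at ωB97M-V/def2-TZVP//B3LYP-D3(BJ)/def2-SVP in the gas phase lies 0.8 kcal/mol under the calculated value and counts as a hit.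

What do the other kinds of energy do to the same saddle point? With the vibrations in their ground states, going from electronic energy to electronic energy with zero-point energy at B3LYP-D3(BJ)/def2-SVP in the gas phase moves the barrier, counted from the reactant at its lowest located minimum, by 0.3 kcal/mol, which counts as about the same. The enthalpy of activation is the difference in heat content between saddle point and reactant, thermal energy of motion included. Here going from electronic energy to enthalpy at B3LYP-D3(BJ)/def2-SVP in the gas phase moves the barrier, counted from the reactant at its lowest located minimum, by 0.9 kcal/mol, which counts as about the same. For the harmonic free energy, going from electronic energy to free energy (harmonic, 1 atm) at B3LYP-D3(BJ)/def2-SVP in the gas phase raises the barrier, counted from the reactant at its lowest located minimum, by 2.8 kcal/mol. With the low modes treated after Grimme, the result is a 34.2 kcal/mol barrier in free energy (low modes after Grimme, 1 M) above the reactant at its lowest located minimum at ωB97M-V/def2-TZVP//B3LYP-D3(BJ)/def2-SVP in the gas phase.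

What do other levels give on the same geometries? Side by side, the barrier in electronic energy above the reactant at its lowest located minimum in the gas phase, always with the saddle point and the minima on both sides as optimised at B3LYP-D3(BJ)/def2-SVP, comes to 27.4 kcal/mol at B3LYP-D3(BJ)/def2-SVP, 30.6 kcal/mol at M06-2X/6-311+G(d,p), 29.6 kcal/mol at M06-2X/6-31G(d), 32.8 kcal/mol at ωB97X-D/def2-TZVP and 32.3 kcal/mol at ωB97M-V/def2-TZVP.

And a surrounding medium? In the one model, going from the gas phase to the SMD (solvation model based on density) continuum model of acetonitrile at B3LYP-D3(BJ)/def2-SVP, in electronic energy, moves the barrier, counted from the reactant at its lowest located minimum, by 0.3 kcal/mol, which counts as about the same. In the other, going from the gas phase to the SMD (solvation model based on density) continuum model of toluene at B3LYP-D3(BJ)/def2-SVP, in electronic energy, moves the barrier, counted from the reactant at its lowest located minimum, by 0.1 kcal/mol, which counts as about the same.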